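The question: how does the pair on the left of `C[N-:2][N+:8]#[C:3]C(F)(F)F.C[C:9]#[C:4]C=O>>C[n:2]1[n:8][c:3](C(F)(F)F)[c:4](C=O)[c:9]1C` become the ring on the right, how high is the barrier, and where on the path does the transition state lie?

Start with the groups on the reacting atoms. On the left, N2 carries a methyl group and a formal negative charge, and it is bonded to N8, which carries a formal positive charge. N8 is triple-bonded to C3, and C3 carries a trifluoromethyl group. In the alkyne, C9 carries a methyl group and C4 carries a formyl group, and C4-C9 is drawn as a triple bond.

The step drawn here, read from left to right, is a 1,3-dipolar cycloaddition of a nitrile imine to an alkyne.

Two bonds form. C3-C4 forms between the carbon bearing the trifluoromethyl group and the carbon bearing the formyl group, and N2-C9 forms between the two atoms that each carry a methyl group. The right-hand side is a five-membered ring of N2, N8, C3, C4 and C9, drawn with no formal charges, so the trifluoromethyl and formyl groups stand on neighbouring ring atoms, as do the two methyl groups. C3-N8 and C4-C9, triple bonds on the left, are ring bonds on the right, and N8-N2 is a ring bond there too.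

What stays open can be put as questions. How high is the barrier? Where on the path does the transition state lie? Do C3-C4 and N2-C9 change together or one after the other, and does the path run in one stage or in several?

For the answer, unless something else is named, an energy here is an electronic energy at B3LYP-D3(BJ)/def2-SVP in the gas phase, and a barrier is counted from the complex of the two partners. Charges are IAO charges and bond orders are Wiberg bond orders in the IAO basis.

The atoms to watch along the path are C3 with C4 and N2 with C9, the two pairs that are bonded in the ring. At 1% of the stretch of the path in which the bonds change the electronic energy at B3LYP-D3(BJ)/def2-SVP in the gas phase is 9.1 kcal/mol above the complex of the two partners, with C3-C4 at 2.63 Å (bond order 0.06), N2-C9 at 2.60 Å (0.08).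

The next place to look is the top of the climb. The transition state comes at 23% of the stretch of the path in which the bonds change. How does that place read in terms of the bond changes? Judged by how far the bond changes have come, the transition state is early. The climb to this saddle point comes out as a barrier in electronic energy above the complex of the two partners at B3LYP-D3(BJ)/def2-SVP in the gas phase that comes to 11.9 kcal/mol. Beside it stands a barrier in electronic energy above the complex of the two partners at ωB97M-V/def2-TZVP//B3LYP-D3(BJ)/def2-SVP in the gas phase that comes to 13.6 kcal/mol.

Now the two new bonds against each other: N2-C9 and C3-C4 are about equally far along at the transition state. And where does each stand at the midpoint of its own change? C3-C4 reaches half of its change at 52% of the stretch of the path in which the bonds change, and N2-C9 reaches half of its change at 55% of that stretch. And the number of stages? The path runs in one stage.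

Past the saddle point the same two pairs of atoms are the thing to look at again, with the energy beside them. At 74% of the stretch of the path in which the bonds change the electronic energy at B3LYP-D3(BJ)/def2-SVP in the gas phase is 39.5 kcal/mol below the complex of the two partners, with C3-C4 at 1.72 Å (bond order 0.95), N2-C9 at 1.70 Å (0.91). The point at 74% of that stretch is not the path's end: its energy stands 73.1 kcal/mol above the minimum at the product end of the path. The step has a reaction energy in electronic energy between the minima at the two ends of the path at B3LYP-D3(BJ)/def2-SVP in the gas phase that comes to -112.6 kcal/mol.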